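In the step `[H]/N=[C:2](N)/[C:7](=N\[H])[C:6](/O)=[CH:5]/C>>[H]/N=[C:2](\N)[CH:5](C)[C:6](O)=[C:7]=N`, C2-C5 is the bond that forms. C7-C2 is the bond that breaks. Steps of two public data sets, computed anew, with the same pattern of forming, breaking and order-changing bonds between the same elements make up its class. The reactant is a neutral open chain of five carbon atoms, the methyl carbon included, and it holds no ring. C2 is the carbon of an amidine: it bears a double bond to a nitrogen with one hydrogen, a single bond to an amino group, and its single bond to C7. C7 carries a second imine group, a double bond to a nitrogen with one hydrogen, and is joined on its other side to C6. C6 bears a hydroxyl group and a double bond to C5, and these two carbons make up an enol. C5 bears one hydrogen and a methyl group. No atom carries a formal charge on either side of the arrow, and no bond to hydrogen changes in the drawn structures. The reacting atoms are C2, C5, C6 and C7, and at the saddle point they form a ring of four atoms. The amidine carbon C2 bears the same two nitrogen groups on both sides of the arrow; its carbon partner is C7 in the reactant and C5 in the product. In the product, C6-C5 drops to a single bond, and C5 is a saturated carbon bearing hydrogen, methyl, C2 and C6. C6-C7 rises to a double bond, and C7 bears two double bonds, one to C6 and one to its nitrogen, a ketenimine unit; C6 keeps its hydroxyl group. The geometries come from B3LYP-D3(BJ)/def2-SVP; the barriers, electronic energies in the gas phase, count from the minimum at the reactant end of the path. This step's barrier is 82.0 kcal/mol at B3LYP/def2-SVP and 81.3 kcal/mol at B3LYP-D3(BJ)/def2-SVP: it moves by -0.7 kcal/mol. Over 808 steps of the class, computed alike, that change has a median of -0.4 kcal/mol; its middle eight tenths run from -1.4 kcal/mol to +0.4 kcal/mol: this step lies inside that span. A small median move, -0.4 kcal/mol: what counts on a next step of this class computed alike is the allowance, 1.0 kcal/mol around the barrier at B3LYP/def2-SVP with the median added: it held in eight of ten or more of these steps. For this step the sum is 81.6 kcal/mol and the barrier at B3LYP-D3(BJ)/def2-SVP 81.3 kcal/mol: 0.3 kcal/mol apart, within the allowance; without the median added the miss is 0.7 kcal/mol; this step is one of the 808 steps counted.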